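A: Start with `COc1cccc([C:2]2=[C:3](C)[CH2:9][S@@:1](=O)[O:6][CH2:8]2)c1`, the 3-methoxyphenyl member. The aryl ring sits on C2 and a methyl group sits on C3. C2 and C3 are joined by the ring double bond. C8 is a methylene group between C2 and O6, and C9 is a methylene group between C3 and S1. S1 also carries one oxygen outside the ring. Counting S1, O6, C8, C2, C3 and C9 gives a drawn ring of six atoms.

B: And the other three members?

A: `COc1ccccc1[C:2]1=[C:3](C)[CH2:9][S@@:1](=O)[O:6][CH2:8]1` is the 2-methoxyphenyl member, `C[C:3]1=[C:2](c2cccc([N+](=O)[O-])c2)[CH2:8][O:6][S@@:1](=O)[CH2:9]1` is the 3-nitrophenyl member and `COc1ccc([C:2]2=[C:3](C)[CH2:9][S@@:1](=O)[O:6][CH2:8]2)cc1` is the 4-methoxyphenyl member. The labels stay the same throughout, and the one thing that varies is the group on C2. Three members carry a methoxy group on the aryl ring, and one carries a nitro group. Measured from the ring carbon bonded to C2, the methoxy group stands ortho in the 2-methoxyphenyl member and para in the 4-methoxyphenyl member. The 3-methoxyphenyl and 3-nitrophenyl members form a pair, with their groups at the meta position.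

B: Every one of these groups sits on the ring attached to C2, then, and none sits on a reacting atom itself. What has to happen to the six-membered ring?

A: As drawn, the step is `COc1cccc([C:2]2=[C:3](C)[CH2:9][S@@:1](=O)[O:6][CH2:8]2)c1>>COc1cccc([C:2]([C:3](C)=[CH2:9])=[CH2:8])c1.O=[S:1]=[O:6]`.

B: Go through the bonds.

A: C9-S1 breaks and C8-O6 breaks. C9-C3 rises to a double bond, C2-C8 rises to a double bond and O6-S1 rises to a double bond. C3-C2 drops to a single bond. That leaves the diene `C=C(C)C(=C)c1cccc(OC)c1` and sulfur dioxide, `O=S=O`. At the transition state the reacting atoms form a ring of six atoms in each member.

B: What barrier order could someone read from the drawings alone?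

A: The forecaster reasoned that C8 would take on positive charge as its bond to O6 loosened. The forecaster concluded that the aryl group on C2 would set the barrier by what it did for that charge. The 4-methoxyphenyl member should have the lowest barrier, since its para oxygen would push electron density onto C2. The 2-methoxyphenyl member was expected to come second, since an ortho oxygen could also donate but the aryl ring would twist partly out of conjugation. The forecaster argued that a meta oxygen could not donate to C2 and that the 3-methoxyphenyl member would come third. The 3-nitrophenyl member was expected to have the highest barrier, since its nitro group would oppose positive charge on the diene fragment.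

B: Before any numbers, what are the energies counted against?

A: For everything that comes, the level is ωB97M-V/def2-TZVP//B3LYP-D3(BJ)/def2-SVP in the gas phase and the energies are given in electronic energy, unless something else is named; a barrier is counted from the reactant at its lowest located minimum. Each member's transition state is the exo one; the endo paths are not compared here.

B: How high are the four barriers?

A: The blind forecast that the barriers would rise in the order the 4-methoxyphenyl member, the 2-methoxyphenyl member, the 3-methoxyphenyl member and the 3-nitrophenyl member stays open: the calculation does not settle it: in rising order of the barrier in electronic energy above the reactant at its lowest located minimum at ωB97M-V/def2-TZVP//B3LYP-D3(BJ)/def2-SVP in the gas phase: the 2-methoxyphenyl member, 26.6 kcal/mol, and the 3-nitrophenyl member, 26.7 kcal/mol, and the 3-methoxyphenyl member, 26.8 kcal/mol, and the 4-methoxyphenyl member, 26.9 kcal/mol, about the same.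

B: How wide is the spread?

A: Across the four members the calculation shows a range of 0.3 kcal/mol between the lowest and the highest value of the barrier in electronic energy above the reactant at its lowest located minimum at ωB97M-V/def2-TZVP//B3LYP-D3(BJ)/def2-SVP in the gas phase in the series.

B: Now the reaction energies, member by member.

A: The calculation gives a reaction energy for the 3-methoxyphenyl member of 10.8 kcal/mol in electronic energy between the separate, relaxed molecules of the two sides at ωB97M-V/def2-TZVP//B3LYP-D3(BJ)/def2-SVP in the gas phase. Next comes a reaction energy for the 2-methoxyphenyl member of 11.7 kcal/mol in electronic energy between the separate, relaxed molecules of the two sides at ωB97M-V/def2-TZVP//B3LYP-D3(BJ)/def2-SVP in the gas phase. Beside it stands a reaction energy for the 3-nitrophenyl member of 10.0 kcal/mol in electronic energy between the separate, relaxed molecules of the two sides at ωB97M-V/def2-TZVP//B3LYP-D3(BJ)/def2-SVP in the gas phase. The fourth value is a reaction energy for the 4-methoxyphenyl member of 10.8 kcal/mol in electronic energy between the separate, relaxed molecules of the two sides at ωB97M-V/def2-TZVP//B3LYP-D3(BJ)/def2-SVP in the gas phase. Turning from energies to bonds and atoms, the bond orders are of Wiberg's kind, in the IAO basis and the charges are IAO charges, at B3LYP-D3(BJ)/def2-SVP.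

B: Where do the two breaking bonds stand at the transition state?

A: C9-S1 stands at 53% of its change in bond order at the transition state of the 3-methoxyphenyl member, and C8-O6 stands at 57% of its change in bond order. C9-S1 stands at 51% of its change in bond order at the transition state of the 2-methoxyphenyl member, and C8-O6 stands at 57% of its change in bond order. For the nitro compound, C9-S1 stands at 53% of its change in bond order at the transition state of the 3-nitrophenyl member, and C8-O6 stands at 56% of its change in bond order. The para compound completes the set: C9-S1 stands at 52% of its change in bond order at the transition state of the 4-methoxyphenyl member, and C8-O6 stands at 56% of its change in bond order.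

B: What does that make of the saddle point along the path?

A: The transition state is central in all four members.

B: And the charge on S1, the atom that leaves with O6?

A: The optimised structures show a charge of 1.24 e on S1 at the transition state of the 3-methoxyphenyl member and a charge of 1.24 e on S1 at the transition state of the 2-methoxyphenyl member. Beside these stand a charge of 1.25 e on S1 at the transition state of the 3-nitrophenyl member and a charge of 1.24 e on S1 at the transition state of the 4-methoxyphenyl member.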